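How high is the barrier of the reaction below, and what margin belongs on a further reaction of its class?

On the left of `C[C:1](=O)[O:2]/[C:7](C)=[C:8](/C(F)(F)F)[C:6](C(F)(F)F)=[O:5]>>C[C:1](=O)[O:5]/[C:6](C(F)(F)F)=[C:8](/C(F)(F)F)[C:7](C)=[O:2]`, an acetyl group sits on O2, O2 sits on C7, C7 carries a methyl group, and its double-bond partner C8 carries a trifluoromethyl group; next to C8 stands the carbonyl carbon C6, which bears a second trifluoromethyl group and the carbonyl oxygen O5. As drawn, from left to right, this step is a 1,5-shift of an acyl group between the two oxygens of an enol ester of a 1,3-dicarbonyl compound.

The reactant holds one carbon-carbon double bond, between C7 and C8, and two carbonyl groups: the ester carbonyl at C1 and the ketone carbonyl at C6. The acetyl carbon C1 bears a methyl group, a doubly bonded oxygen and O2. A chain of five atoms, O2, C7, C8, C6 and O5, links the two oxygens that exchange the acetyl group. As drawn, O2 and C6 stand on the same side of the double bond between C7 and C8. Neither molecule holds a ring.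

Two of the changes concern the acetyl group: O5-C1 forms and O2-C1 breaks. The other four lie in the chain: C6-C8 rises to a double bond, C8-C7 drops to a single bond, C7-O2 rises to a double bond, and O5-C6 drops to a single bond. C1 keeps its methyl group and its doubly bonded oxygen, C6 keeps its trifluoromethyl group, C7 its methyl group and C8 its trifluoromethyl group.

In the product the acetyl group sits on O5, and C6 now bears this ester oxygen and a double bond to C8, with O5 and C7 on the same side of that double bond, while C7 is the carbonyl carbon of a methyl ketone with O2 as its carbonyl oxygen.

B3LYP-D3(BJ)/def2-SVP for energies, geometries and harmonic frequencies alike, an ideal gas at 298.15 K and 1 atm; in this class one molecule passes through the saddle point, and barriers count from the reactant at its lowest located minimum. A Gibbs free energy of activation adds to the electronic barrier the changes in zero-point energy, thermal enthalpy and, times minus the temperature, entropy. In electronic energy 11.4 kcal/mol, in free energy 12.8 kcal/mol: this reaction's correction comes to +1.4 kcal/mol. One molecule keeps its translation and nearly all its rotation: the entropy term alone comes to +2.4 kcal/mol. Over 213 counted reactions of the class: a median of +0.7 kcal/mol, -0.2 kcal/mol to +1.6 kcal/mol for four in five; here it lies inside that range. Among these reactions a correction of +0.7 kcal/mol brought the electronic barrier to the one in free energy, within a margin of 0.9 kcal/mol, in at least four cases in five. For this reaction the sum is 12.1 kcal/mol, the computed barrier 12.8 kcal/mol: a gap of 0.7 kcal/mol, inside the margin.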